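The forecaster pictured a sigmatropic shift on seeing the reactant `CCOC(=O)[C@H:6]([CH:8]=[CH2:5])[O:9][C:7]#[N:4]` and the product `CCOC(=O)/[CH:6]=[CH:8]/[CH2:5][N:4]=[C:7]=[O:9]`. As drawn, the cyanate group hangs by O9 on C6, the carbon that also bears the ester group and the vinyl group made of C8 and C5. In the product the nitrogen N4 is bonded to C5, and the carbon-carbon double bond stands next to the ester group. O9-C6 breaks and N4-C5 forms, while C6-C8 rises to a double bond and C8-C5 drops to a single bond. Within the three-atom unit, C7-O9 rises to a double bond and the triple bond N4-C7 becomes a double bond. The reacting atoms N4, C5, C8, C6, O9 and C7 form a ring of six atoms at the transition state, with the ester carbonyl group s-cis to the forming C6-C8 double bond.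

The forecaster reasoned that the ester group on C6 would weaken the carbon-oxygen bond by supporting the incipient double bond at that carbon. It therefore expected the breaking bond to be clearly stretched at the saddle point. The forecaster thought the cyanate nitrogen a weak nucleophile, so the new nitrogen-carbon bond should trail and be the longer of the two distances. The forecaster judged the isocyanate to be much more stable than the cyanate, and it expected further help from the conjugation of the new alkene with the ester. Strong driving force would pull the saddle point toward the reactant side, yet the forecaster concluded that advanced breaking and trailing formation should add up to a central transition state. For the barrier, the forecaster assumed a facile thermal rearrangement, and it expected the s-cis arrangement to add somewhat to the cost.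

Geometry comes first. At the start of the path the optimised structure has O9-C6 at 1.48 Å at the reactant end of the path. At the saddle point the same contact appears as O9-C6 at 1.97 Å at the transition state. The forecast of 2.02 Å for O9-C6 was 0.05 Å too long, which counts as a hit. The other end of the six-atom array is the contact between nitrogen and the vinyl terminus, found as N4-C5 at 2.55 Å, against N4-C5 at 1.44 Å at the product end of the path. As to this distance, the blind forecast of 2.20 Å for N4-C5 at the transition state was 0.35 Å too short.

How far have the bonds changed at that point? A convention is needed here: by bond order is meant the Wiberg bond order in the IAO basis, by charge the IAO charge, at B3LYP-D3(BJ)/def2-SVP. In the calculation O9-C6 has covered 54% of the way to its product bond order at the transition state, whereas N4-C5 has covered 14% of the way to its product bond order. Over the pair, the two forming and breaking bonds have made 34% of their change in bond order on average. The bonds that only change order show a C6-C8 bond order of 1.31 and a C8-C5 bond order of 1.64. Now the position of the saddle point on the path: the blind forecast that the transition state would be central does not hold: the saddle point is early.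

The energies remain. For these, the level is ωB97X-D/def2-SVP//B3LYP-D3(BJ)/def2-SVP in the gas phase and the energies are given in free energy (low modes after Grimme, 1 atm), unless something else is named; a barrier is counted from the minimum at the reactant end of the path. The product lies at a reaction energy of -37.4 kcal/mol in free energy (low modes after Grimme, 1 atm) between the minima at the two ends of the path at ωB97X-D/def2-SVP//B3LYP-D3(BJ)/def2-SVP in the gas phase. The climb to the saddle point comes out as a barrier of 17.7 kcal/mol in free energy (low modes after Grimme, 1 atm) above the minimum at the reactant end of the path at ωB97X-D/def2-SVP//B3LYP-D3(BJ)/def2-SVP in the gas phase. The blind forecast of 23.0 kcal/mol for the barrier in free energy (low modes after Grimme, 1 atm) above the minimum at the reactant end of the path at ωB97X-D/def2-SVP//B3LYP-D3(BJ)/def2-SVP in the gas phase was 5.3 kcal/mol too high. For steps of this kind the more reliable ωB97M-V/def2-TZVP puts the reaction energy about 7 kcal/mol higher than ωB97X-D/def2-SVP does, which would make it about -30 kcal/mol in free energy for this step.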